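The bonds to be made and broken are those of the boron atom in `Cl[B:1](Cl)[CH2:8]/[CH:4]=[CH:2]/c1ccncc1>>Cl[B:1](Cl)[C@@H:2](c1ccncc1)[CH:4]=[CH2:8]`: B1-C2 forms and B1-C8 breaks, the boron passing from one end of a three-carbon chain to the other within one molecule. In the reactant, B1 carries two chlorine atoms and is joined to the methylene carbon C8. C8 is bonded to C4, and C4 and C2 share a carbon-carbon double bond, drawn (E), with one hydrogen on each of the two. C2, at the far end of the chain from the boron, bears a pyridine ring, a six-membered ring of five carbon atoms and one nitrogen atom. The chain is attached to the ring carbon opposite that nitrogen. C4 stands between the two carbons that exchange the boron. Within the chain, C8-C4 rises to a double bond and C4-C2 drops to a single bond. In the product, C2 now bears B1 beside its hydrogen and the pyridine ring, and is a stereocentre drawn with one configuration, while C8 has become the methylene end of a new vinyl group on C2.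

We have computed 32 reactions of this reaction's class ourselves and counted them into a card (a summary in numbers, counted over reactions of one class); as drawn, each of them is a 1,3-borotropic shift of an allylboron compound; all of them start from an allyldichloroborane with an (E) group on the far end carbon of the allyl part. Energies are electronic energies at ωB97M-V/def2-TZVP//B3LYP-D3(BJ)/def2-SVP in the gas phase; a barrier counts from the minimum at the reactant end of the path. With 22.5 kcal/mol as their median, eight of ten of the card's barriers fall between 21.0 kcal/mol and 25.6 kcal/mol. The card's test on itself: each member is left out in turn and given the median of the others; the mean absolute error is 1.3 kcal/mol, and 84% of the estimates lie within two kcal/mol. For this reaction the estimate, the median of the other members, is 22.5 kcal/mol. This reaction's barrier from the calculation itself is 22.5 kcal/mol. Held against the range that eight in ten of the card's barriers fill, this barrier lies inside it. The estimate came out exactly right, to the tenth; the card's mean error is 1.3 kcal/mol. At the saddle point, the card has B1-C2 between 1.73 Å and 1.77 Å in eight of ten reactions and estimates 1.75 Å; calculated: 1.77 Å; the card has B1-C8 between 1.85 Å and 1.92 Å in eight of ten reactions and estimates 1.89 Å; calculated: 1.89 Å.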